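`COc1c[c:2]2c(cc1F)[c:8]([C:5](=[O:10])[O-:3])[n:6][o:1]2`

Let us start with what sits where on the board. The drawn molecule has a five-membered ring fused to a benzene ring. Going round the heterocycle we meet C2, O1, N6, C8 and a fusion carbon, with O1 bonded directly to N6. C8 carries the carboxylate group through C5; on C5 sit O10, drawn doubly bonded, and O3, drawn as the anionic oxygen. C2 carries O1 and is a carbon of the benzene ring. That ring also bears a methoxy group and a fluorine, and neither of these sits on a labelled atom.

Here is the step as drawn: `COc1c[c:2]2c(cc1F)[c:8]([C:5](=[O:10])[O-:3])[n:6][o:1]2>>COc1c[c:2]([O-:1])c([C:8]#[N:6])cc1F.[C:5](=[O:10])=[O:3]`. As drawn, from left to right, this step is a Kemp decarboxylation, in which a 1,2-benzisoxazole-3-carboxylate loses carbon dioxide as the N-O bond breaks, drawn as one step.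

Reading across the arrow, C5-C8 breaks and N6-O1 breaks. C5 goes off with O3 and O10 as carbon dioxide. C8 and N6 end up as the cyano group on the benzene ring, and O1 stays on C2 as a phenoxide oxygen. The heterocycle is gone on the right-hand side.

Two conventions for what comes next. Energies are given in electronic energy at B3LYP-D3(BJ)/ma-def2-SVP (with p functions on hydrogen) in a conductor-like polarizable continuum model of acetonitrile and a barrier is counted from the minimum at the reactant end of the path, unless something else is named; the geometries were optimised in that medium too. Bond orders are Wiberg bond orders in the IAO basis.

Let us look at C5-C8 and N6-O1 on the climb. 49% into the stretch of the path in which the bonds change, the electronic energy at B3LYP-D3(BJ)/ma-def2-SVP (with p functions on hydrogen) in a conductor-like polarizable continuum model of acetonitrile stands at 20.5 kcal/mol above the minimum at the reactant end of the path; C5-C8 is 1.74 Å long (bond order 0.59), N6-O1 is 2.05 Å long (0.45). Where does the transition state lie? The transition state lies at 56% of the stretch of the path in which the bonds change. How high does it stand? The calculation finds a barrier that comes to 20.9 kcal/mol in electronic energy above the minimum at the reactant end of the path at B3LYP-D3(BJ)/ma-def2-SVP (with p functions on hydrogen) in a conductor-like polarizable continuum model of acetonitrile. Beside it stands a barrier that comes to 28.7 kcal/mol in electronic energy above the minimum at the reactant end of the path at ωB97M-V/def2-TZVP//B3LYP-D3(BJ)/ma-def2-SVP (with p functions on hydrogen) in a conductor-like polarizable continuum model of acetonitrile. The path runs in one stage.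

Two labels stay in view here: C5-C8 on the carboxylate side, N6-O1 inside the heterocycle. How far have these two breaking bonds come at the transition state? The two breaking bonds have made 56% of their change in bond order at the transition state, on average: by that measure (under 40% early, over 60% late) it is central; where it lies on the way, in per cent of the stretch, is another measure. Do they change together or one after the other? Along the path N6-O1 changes before C5-C8. Where on the stretch does each of them reach the midpoint of its change? N6-O1 reaches half of its change at 43% of the stretch of the path in which the bonds change, and C5-C8 reaches half of its change at 59% of that stretch.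

Back to C5-C8 and N6-O1, beyond the saddle point. 99% into the stretch of the path in which the bonds change, the electronic energy at B3LYP-D3(BJ)/ma-def2-SVP (with p functions on hydrogen) in a conductor-like polarizable continuum model of acetonitrile stands at 4.7 kcal/mol above the minimum at the reactant end of the path; C5-C8 is 2.28 Å long (bond order 0.07), N6-O1 is 2.52 Å long (0.04). From the point at 99% of that stretch the energy has 29.3 kcal/mol yet to fall to the minimum at the product end of the path. The calculation gives a -24.6 kcal/mol reaction energy in electronic energy between the minima at the two ends of the path at B3LYP-D3(BJ)/ma-def2-SVP (with p functions on hydrogen) in a conductor-like polarizable continuum model of acetonitrile.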